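In the ketene `C[C:9](Cl)=[C:3]=O`, C9 carries a methyl group and a chlorine atom, and the neighbouring C3 carries the terminal oxygen. In the aldehyde `COC(=O)OC[CH:7]=[O:6]`, C7 carries one hydrogen and a methylene group, whose oxygen links on to the methyl carbonate group, and O6 is the carbonyl oxygen. Two bonds form in this step: C9-C7 is one new bond and C3-O6 is the other. C9-C3 drops to a single bond, and C7-O6 drops to a single bond. The drawn product `COC(=O)OC[C@H:7]1[O:6][C:3](=O)[C@:9]1(C)Cl` holds a four-membered ring. C9 keeps its methyl group and its chlorine atom.

The saddle point of this step and the minima on both sides were optimised at B3LYP-D3(BJ)/def2-SVP. The other levels are single points on those geometries: M06-2X/def2-TZVP, then ωB97X-D/def2-SVP and ωB97X-D/def2-TZVP. The last two share one functional and differ in basis set. How high is the barrier at each level? What does each level give for the reaction energy? How far does each barrier lie from the one at the geometry's own level?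

The level is B3LYP-D3(BJ)/def2-SVP in the gas phase and the energies are given in electronic energy, unless something else is named; a barrier is counted from the separated molecules. The step starts with a barrier of 20.1 kcal/mol in electronic energy above the separated molecules at B3LYP-D3(BJ)/def2-SVP in the gas phase. The first single point returns a barrier of 25.5 kcal/mol in electronic energy above the separated molecules at M06-2X/def2-TZVP//B3LYP-D3(BJ)/def2-SVP in the gas phase. The second brings a barrier of 24.6 kcal/mol in electronic energy above the separated molecules at ωB97X-D/def2-SVP//B3LYP-D3(BJ)/def2-SVP in the gas phase. The third comes out with a barrier of 28.0 kcal/mol in electronic energy above the separated molecules at ωB97X-D/def2-TZVP//B3LYP-D3(BJ)/def2-SVP in the gas phase.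

Now the reaction energies. For the geometry's own level, the calculation has a -39.3 kcal/mol reaction energy in electronic energy between the separate, relaxed molecules of the two sides at B3LYP-D3(BJ)/def2-SVP in the gas phase. The first single point returns a -37.9 kcal/mol reaction energy in electronic energy between the separate, relaxed molecules of the two sides at M06-2X/def2-TZVP//B3LYP-D3(BJ)/def2-SVP in the gas phase. The second brings a -44.2 kcal/mol reaction energy in electronic energy between the separate, relaxed molecules of the two sides at ωB97X-D/def2-SVP//B3LYP-D3(BJ)/def2-SVP in the gas phase. The third comes out with a -38.4 kcal/mol reaction energy in electronic energy between the separate, relaxed molecules of the two sides at ωB97X-D/def2-TZVP//B3LYP-D3(BJ)/def2-SVP in the gas phase.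

The remaining question concerns the barrier alone, level by level and in the same order. Going from B3LYP-D3(BJ)/def2-SVP to M06-2X/def2-TZVP//B3LYP-D3(BJ)/def2-SVP, in electronic energy in the gas phase, raises the barrier, counted from the separated molecules, by 5.5 kcal/mol. Next, going from B3LYP-D3(BJ)/def2-SVP to ωB97X-D/def2-SVP//B3LYP-D3(BJ)/def2-SVP, in electronic energy in the gas phase, raises the barrier, counted from the separated molecules, by 4.6 kcal/mol. Finally, going from B3LYP-D3(BJ)/def2-SVP to ωB97X-D/def2-TZVP//B3LYP-D3(BJ)/def2-SVP, in electronic energy in the gas phase, raises the barrier, counted from the separated molecules, by 7.9 kcal/mol.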